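`C[SiH:6](C)[C:5](c1ccncc1)=[O:9]>>C[SiH:6](C)[O:9][C:5]c1ccncc1`

`C[SiH:6](C)[C:5](c1ccc(Br)cc1)=[O:9]>>C[SiH:6](C)[O:9][C:5]c1ccc(Br)cc1`

Read from left to right, both reactions drawn here are of one class: each is a 1,2-shift of silicon from carbon to oxygen in an acylsilane.

The single change between the two structures is the group on C5: a 4-pyridyl ring in the 4-pyridyl member, a 4-bromophenyl ring in the 4-bromophenyl member. In the 4-pyridyl ring, the nitrogen stands opposite the ring carbon attached to C5; in the 4-bromophenyl ring, the bromine sits on the ring carbon opposite that attachment. Each reactant is an acylsilane in which C5 carries a double bond to O9, the ring and Si6, and Si6 carries two methyl groups and one hydrogen. In both reactions Si6-O9 forms and Si6-C5 breaks, and C5-O9 drops to a single bond. The changed group is attached directly to C5, one of the atoms whose bonds change; the ring's bond to C5 is drawn alike on both sides, and no ring atom belongs to the bonds that form or break. Si6 keeps its methyl groups and its hydrogen. Each product is a carbene: C5 has two bonds, one to O9 and one to the ring, and O9 links C5 to Si6 through two single bonds.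

Both kinds of energy rest on the geometries computed at B3LYP-D3(BJ)/def2-SVP, and the harmonic frequencies are computed there too; the two barriers have one kind of zero: the reactant at its lowest located minimum; the level and the medium stay the same throughout: B3LYP-D3(BJ)/def2-SVP, in the gas phase; two barriers that lie 1.0 kcal/mol or less apart count as too close to call; a zero-point-corrected energy holds the electronic energy and the zero-point energy of the harmonic vibrations.

In electronic energy, the 4-pyridyl member has a barrier of 37.3 kcal/mol and the 4-bromophenyl member one of 36.0 kcal/mol; the gap is 1.3 kcal/mol, and the lower barrier is the 4-bromophenyl member's.

In the zero-point-corrected energy one finds a barrier of 36.3 kcal/mol for the 4-pyridyl member and of 35.1 kcal/mol for the 4-bromophenyl member; between the two lies a gap of 1.2 kcal/mol, the 4-bromophenyl member being the lower.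

The change from electronic energy to the zero-point-corrected energy moves the 4-pyridyl member's barrier by -1.0 kcal/mol and the 4-bromophenyl member's by -0.9 kcal/mol: the gap (the 4-bromophenyl member's barrier less the 4-pyridyl member's) goes from -1.3 kcal/mol to -1.2 kcal/mol and so moves by 0.1 kcal/mol.

For the 98 pairs counted in this class, which 80 reactions make up, the same change of the kind of energy moves a barrier by 1.0 kcal/mol in the median and a pair's gap by 0.1 kcal/mol, sizes without sign; eight of ten gaps move by 0.2 kcal/mol or less; 60 of the pairs have a gap that is called in electronic energy: in the zero-point-corrected energy the order is kept in 59 of these, turned round in none and too close to call in 1; the count holds this pair too.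

When a further pair of the class is taken up, the estimate of the gap in the zero-point-corrected energy is the gap in electronic energy, to within 0.2 kcal/mol in eight cases of ten; the barriers themselves move at least twice as far: 1.0 kcal/mol in the median against 0.1 kcal/mol; the 0.2 kcal/mol comes from the spread of the gaps' moves and holds nothing of the error of the harmonic treatment.

For this pair the gap's move is 0.1 kcal/mol: within the 0.2 kcal/mol of eight in ten; the order of the two holds, with the 4-bromophenyl member the lower in electronic energy as in the zero-point-corrected energy.

How often such an estimate holds was counted on some computed cases of the class; for further cases it may hold less often.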